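`CC(C)[C@@H]1[C@@H]([N+](=O)[O-])[C@:8]2(C)[N:4]=[N:2][C@H:6]1[N:1]=[N:3]2`

A methyl group sits on C8 and a hydrogen atom on C6, and these two carbons are the bridgeheads of the reactant. The ring carbon next to C8 bears a nitro group, and the ring carbon next to C6 bears an isopropyl group. Each of these two ring carbons also carries one hydrogen atom, and they are bonded to each other. With its labels, the whole change is `CC(C)[C@@H]1[C@@H]([N+](=O)[O-])[C@:8]2(C)[N:4]=[N:2][C@H:6]1[N:1]=[N:3]2>>CC(C)[C@@H]1[C@@H]([N+](=O)[O-])[C:8](C)=[N:4][N:2]=[CH:6]1.[N:1]#[N:3]`. As drawn, from left to right, this step is a retro-Diels-Alder loss of dinitrogen from the bicyclic adduct of an azine and an alkene.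

Three bridges of two atoms each join C8 to C6 in `CC(C)[C@H]1[C@H:6]2[N:2]=[N:4][C@:8](C)([N:3]=[N:1]2)[C@@H]1[N+](=O)[O-]`: N4 and N2, doubly bonded to each other; N3 and N1, doubly bonded to each other; and the two substituted carbons. Any two bridges make a six-membered ring with the bridgeheads, so the drawing holds three such rings. C8 is bonded to the methyl carbon, N3, N4 and the nitro-bearing carbon. C6 is bonded to its hydrogen, N1, N2 and the isopropyl-bearing carbon. The two bridgeheads thus differ in what they carry, and each gives up one bond to the nitrogen pair that leaves.

C8-N3 breaks at the methyl-bearing bridgehead. N1-C6 breaks at the hydrogen-bearing bridgehead. No pair of atoms gains a new connection. With those two bonds gone, N1 and N3 stand free as `[N:1]#[N:3]`, and N3-N1 rises to a triple bond. The other nitrogen bridge stays in the ring: C8-N4 rises to a double bond, C6-N2 rises to a double bond, and N2-N4 drops to a single bond. The nitro group and the isopropyl group stand on neighbouring carbons outside the bridgehead positions, and the bonds at these two carbons stay as drawn. The product `C[C:8]1=[N:4][N:2]=[CH:6][C@H](C(C)C)[C@H]1[N+](=O)[O-]` keeps one six-membered ring, made of C8, N4, N2, C6 and the two substituted carbons. In it the methyl group remains on C8, the hydrogen remains on C6, and the two substituted carbons remain stereocentres as drawn.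

Energies are electronic, at B3LYP-D3(BJ)/def2-SVP in the gas phase, counted from the minimum at the reactant end of the path; how far a bond has come means the share made of its change in Wiberg bond order between the path's two ends. This step's barrier is 8.2 kcal/mol and its reaction energy -36.2 kcal/mol. The saddle point in numbers: C8-N3 1.83 Å (bond order 0.55) and N1-C6 1.78 Å (bond order 0.59). 41%: so far, on the mean, the two breaking bonds have come at the saddle point; over 376 steps of the class, computed alike, the median is 39%, and the middle eight tenths run from 36% to 42%: this step lies at the upper edge of that span, within a point of its end. These steps split at their median reaction energy, -35.3 kcal/mol: the more downhill half has its saddle points at a median of 38%, the other half at 39%: within a point of each other: in this class the two halves do not part; this step is of the more downhill half. Three classes computed alike, in the order of their median reaction energies, each with that median and with the median of how far the bonds have come at its saddle points: this step's own class, 376 steps: -35.3 kcal/mol, 39%; 30 steps of the kind a gas-phase four-centre addition of a single alcohol molecule across the carbonyl group of a ketene: -10.6 kcal/mol, 49%; 78 steps of the kind a selenoxide syn elimination: -6.5 kcal/mol, 46%. A next step of this step's class has 3 points to allow for around the class's median: eight of ten or more of its steps keep within that.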